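`O[CH2:5][CH3:3].CC=[C:1]=[NH:7]`

The ring in which the bonds of this step change has six atoms at the saddle point, C1, H5, C5, C3, H3 and N7, and the reaction as drawn is `O[CH2:5][CH3:3].CC=[C:1]=[NH:7]>>O[CH:5]=[CH2:3].C/C=[CH:1]\[NH2:7]`. A carbon-hydrogen bond forms, a hydrogen-nitrogen bond forms, two carbon-hydrogen bonds break, a carbon-carbon single bond becomes a double bond and a carbon-nitrogen double bond becomes a single bond: this step and the other members of its class, steps that start from two molecules, taken from a public data set and computed anew, share this pattern of bonds. For the class it counts which bonds change and which of them share an atom, nothing else in the molecules; no member has more than 9 non-hydrogen atoms.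

One reactant, `[CH3:3][CH2:5]O`, is ethanol, and the two hydrogens that it gives up are bonded to neighbouring carbons: H5 to C5, the carbon that carries the hydroxyl group and a second hydrogen, and H3 to C3, the carbon of the methyl group, which carries two other hydrogens. The other reactant, `CC=[C:1]=[NH:7]`, is a ketenimine. Its central carbon C1 has two double bonds, one to N7 and one to a carbon that bears a methyl group and a hydrogen, and N7 carries one hydrogen of its own. At the central carbon, C1-H5 forms while C5-H5 breaks. At the nitrogen, N7-H3 forms while C3-H3 breaks. C5-C3 rises to a double bond, and C1-N7 drops to a single bond. The products are vinyl alcohol, `[CH2:3]=[CH:5]O`, in which C5 bears the hydroxyl group and one hydrogen and C3 bears two hydrogens, and the enamine `C/C=[CH:1]\[NH2:7]`, in which C1 bears the former H5 and an amino group whose nitrogen N7 now has two hydrogens.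

The two barriers told here count from the separated molecules; in this class two molecules meet at the saddle point; all at B3LYP-D3(BJ)/def2-SVP, geometries and harmonic frequencies too, as ideal gases at 298.15 K and 1 atm each. The Gibbs free energy of activation is the electronic barrier plus the changes in zero-point energy and thermal enthalpy, plus the entropy term, which is minus the temperature times the change in entropy. The electronic barrier of this step, 38.8 kcal/mol, becomes 48.2 kcal/mol in free energy: the correction amounts to +9.4 kcal/mol. +12.5 kcal/mol is the entropy term by itself: where two molecules moved and turned freely, one unit does so at the saddle point, and the rest has become vibration. Over 43 counted steps of the class: a median correction of +8.6 kcal/mol, +7.4 kcal/mol to +9.4 kcal/mol for four in five; this step's correction lies at the upper end of that range. The rule to carry over: electronic barrier plus 8.6 kcal/mol gives the barrier in free energy, within 1.2 kcal/mol for at least four in five counted steps. Checked on this step itself: 47.4 kcal/mol from the rule, 48.2 kcal/mol from the calculation, a distance of 0.8 kcal/mol, inside the margin. This step's electronic barrier is better taken from ωB97M-V/def2-TZVP, which on the same geometries gives 49.8 kcal/mol.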